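`[H]/N=[C:6](/C)[CH2:1][C:2](C#N)=[O:5]`

One bond has to be made, C6-O5, and one broken, C6-C1, on this drawing: `[H]/N=[C:6](/C)[CH2:1][C:2](C#N)=[O:5]>>[H]/N=[C:6](/C)[O:5][C:2](C#N)=[CH2:1]`. What changes in this step is this: a carbon-oxygen bond forms, a carbon-carbon bond breaks, a carbon-carbon single bond becomes a double bond and a carbon-oxygen double bond becomes a single bond; the class of this step holds steps that start from one molecule, taken from two public data sets and computed anew, that share one pattern of such changes with it. Membership goes by the changing bonds and by which of them share an atom, not by what else the molecule bears; the largest member has 10 non-hydrogen atoms.

The reactant is a single open-chain molecule. C1 is a methylene carbon with two hydrogens, and it links two carbons that each carry a double bond to a heteroatom. On one side stands C6, the imine carbon, which bears a methyl group and a nitrogen with one hydrogen on it. On the other side stands C2, the ketone carbon, which bears a cyano group and the doubly bonded oxygen O5. As drawn, O5 and C6 are joined only through C2 and C1. In the step, C6 gives up C1 and takes O5 as its partner: C6-C1 breaks and C6-O5 forms. On the other carbon, C2-O5 drops to a single bond and C2-C1 rises to a double bond. At the saddle point, C6, C1, C2 and O5 form a ring of four atoms. In the product, O5 is a link between C6 and C2, with a single bond to each. C6 now bears O5, the methyl group and the imine nitrogen, and C2 bears O5, the cyano group and C1 as a terminal methylene end.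

One level throughout, B3LYP-D3(BJ)/def2-SVP, gas phase, geometries and harmonic frequencies included; in this class one molecule passes through the saddle point; each barrier is taken from the minimum at the reactant end of the path. Zero-point energy is what a molecule's vibrations keep at absolute zero; a barrier takes in its change from starting point to saddle point. The electronic barrier of this step, 59.0 kcal/mol, becomes 56.2 kcal/mol with zero-point energy: the correction amounts to -2.8 kcal/mol. Among 244 steps of this class the correction runs from -3.3 kcal/mol to -1.3 kcal/mol in four cases of five, with -2.4 kcal/mol as its median; the step told here lies inside that range. An estimate for a further step of the class: its electronic barrier with 2.4 kcal/mol taken off, give or take 1.1 kcal/mol; at least four counted steps in five bear that out. What the median correction gives here, 56.6 kcal/mol, misses the computed 56.2 kcal/mol by 0.4 kcal/mol: inside the margin.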